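`CC/[N:2]=[C:4](\C)[O:3][C:1](=O)C1CC1`

Two bonds are at stake, N2-C1 and O3-C1, and I start from the drawing: `CC/[N:2]=[C:4](\C)[O:3][C:1](=O)C1CC1>>CC[N:2]([C:4](C)=[O:3])[C:1](=O)C1CC1`. N2-C1 forms. O3-C1 breaks. The step drawn here, read from left to right, is a Mumm rearrangement.

I read the left side. C1 is a carbonyl carbon with a three-membered ring on it, and it is bonded to O3. O3 is bonded to C4. C4 also carries a methyl group and a double bond to N2. N2 carries an ethyl group. Now the right side. N2 holds three carbons: the ethyl carbon, C4 and C1. C4-O3 rises to a double bond. C4-N2 drops to a single bond. So C1 has moved from O3 to N2, and the two carbonyl groups share one nitrogen.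

Two questions stand open. How high is the saddle point between these structures? How much does that number differ from level to level?

I fix the structures. The saddle point and the minima on both sides were optimised at B3LYP-D3(BJ)/def2-SVP in the gas phase. Every other level is a single point on those structures. I need one convention for the energies: energies are given in electronic energy at B3LYP-D3(BJ)/def2-SVP in the gas phase and a barrier is counted from the reactant at its lowest located minimum, unless something else is named.

I take the shifts now and the barriers behind them. My list opens with a change of basis set: set against B3LYP-D3(BJ)/def2-SVP, B3LYP-D3(BJ)/6-31G(d)//B3LYP-D3(BJ)/def2-SVP moves the barrier, counted from the reactant at its lowest located minimum, by 0.4 kcal/mol: the two values count as about the same; both barriers are in electronic energy in the gas phase. I commit that to memory and go to the next name. Next, set against B3LYP-D3(BJ)/def2-SVP, M06-2X/def2-TZVP//B3LYP-D3(BJ)/def2-SVP raises the barrier, counted from the reactant at its lowest located minimum, by 4.1 kcal/mol; both barriers are in electronic energy in the gas phase. I move on to another name again. Here, set against B3LYP-D3(BJ)/def2-SVP, PBE0-D3(BJ)/def2-SVP//B3LYP-D3(BJ)/def2-SVP lowers the barrier, counted from the reactant at its lowest located minimum, by 1.1 kcal/mol; both barriers are in electronic energy in the gas phase. Two entries remain, and they share a name. For the smaller basis set of the pair, set against B3LYP-D3(BJ)/def2-SVP, ωB97X-D/def2-SVP//B3LYP-D3(BJ)/def2-SVP moves the barrier, counted from the reactant at its lowest located minimum, by 0.9 kcal/mol: the two values count as about the same; both barriers are in electronic energy in the gas phase. For the other one, set against B3LYP-D3(BJ)/def2-SVP, ωB97X-D/def2-TZVP//B3LYP-D3(BJ)/def2-SVP raises the barrier, counted from the reactant at its lowest located minimum, by 1.1 kcal/mol; both barriers are in electronic energy in the gas phase.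

That settles the differences. I want the barriers themselves, in the same order of levels, with the geometry's own level at the head. The barrier in electronic energy above the reactant at its lowest located minimum in the gas phase, always with the saddle point and the minima on both sides as optimised at B3LYP-D3(BJ)/def2-SVP, comes to 19.2 kcal/mol at B3LYP-D3(BJ)/def2-SVP, 19.6 kcal/mol at B3LYP-D3(BJ)/6-31G(d), 23.3 kcal/mol at M06-2X/def2-TZVP, 18.1 kcal/mol at PBE0-D3(BJ)/def2-SVP, 20.1 kcal/mol at ωB97X-D/def2-SVP and 20.3 kcal/mol at ωB97X-D/def2-TZVP.

One thing remains: the product. How does its energy stand against that of the reactant, level by level? I keep the same order. I open with a reaction energy that comes to -19.1 kcal/mol between the reactant and the product, each at its lowest located minimum, in electronic energy at B3LYP-D3(BJ)/def2-SVP in the gas phase. Next I note a reaction energy that comes to -17.3 kcal/mol between the reactant and the product, each at its lowest located minimum, in electronic energy at B3LYP-D3(BJ)/6-31G(d)//B3LYP-D3(BJ)/def2-SVP in the gas phase. The entry behind it is a reaction energy that comes to -16.4 kcal/mol between the reactant and the product, each at its lowest located minimum, in electronic energy at M06-2X/def2-TZVP//B3LYP-D3(BJ)/def2-SVP in the gas phase. Then I write down a reaction energy that comes to -20.1 kcal/mol between the reactant and the product, each at its lowest located minimum, in electronic energy at PBE0-D3(BJ)/def2-SVP//B3LYP-D3(BJ)/def2-SVP in the gas phase. I add a reaction energy that comes to -20.0 kcal/mol between the reactant and the product, each at its lowest located minimum, in electronic energy at ωB97X-D/def2-SVP//B3LYP-D3(BJ)/def2-SVP in the gas phase. I close with a reaction energy that comes to -17.2 kcal/mol between the reactant and the product, each at its lowest located minimum, in electronic energy at ωB97X-D/def2-TZVP//B3LYP-D3(BJ)/def2-SVP in the gas phase.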